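The question is how high the barrier of `COc1ccc([C@:4]2(C)[CH:7]=[CH:3][CH2:2][S:1]2(=O)=O)cc1>>COc1ccc(/[C:4](C)=[CH:7]/[CH:3]=[CH2:2])cc1.O=[S:1]=O` stands, and which numbers that one saddle point can carry.

In the reactant, C4 bears a methyl group and a para-methoxyphenyl group and is bonded to S1 and C7. C2 is a methylene group between S1 and C3, and C7 and C3 share the double bond of a five-membered ring. The bonds C4-S1 and C2-S1 must break. As drawn, from left to right, this step is a cheletropic loss of sulfur dioxide from a 3-sulfolene to a diene.

The forecaster reasoned that the two carbon-sulfur bonds stretch together in one motion. It expected the methyl group and the aryl ring on C4 to stabilise the partial radical or cationic character developing there. It thought that this should bring the barrier somewhat below that of an unsubstituted ring. For the reaction energy, the forecaster argued that the conjugated diene and the stable small molecule should favour the products. It also reasoned that two carbon-sulfur bonds are traded for one new pi bond, and it expected the step to be uphill.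

For the numbers, unless something else is named, an energy here is an electronic energy at ωB97M-V/def2-TZVP on geometries from B3LYP-D3(BJ)/def2-SVP in the gas phase, and a barrier is counted from the reactant at its lowest located minimum. The calculation arrives at a barrier in electronic energy above the reactant at its lowest located minimum at ωB97M-V/def2-TZVP//B3LYP-D3(BJ)/def2-SVP in the gas phase that comes to 31.8 kcal/mol. The blind forecast of 34.0 kcal/mol for the barrier in electronic energy above the reactant at its lowest located minimum at ωB97M-V/def2-TZVP//B3LYP-D3(BJ)/def2-SVP in the gas phase was 2.2 kcal/mol too high.

The same saddle point can be read in other kinds of energy. Next comes a barrier in electronic energy with zero-point energy above the reactant at its lowest located minimum at ωB97M-V/def2-TZVP//B3LYP-D3(BJ)/def2-SVP in the gas phase that comes to 29.9 kcal/mol. Beside it stands a barrier in enthalpy above the reactant at its lowest located minimum at ωB97M-V/def2-TZVP//B3LYP-D3(BJ)/def2-SVP in the gas phase that comes to 30.4 kcal/mol. The step after that brings a barrier in free energy (harmonic, 1 atm) above the reactant at its lowest located minimum at ωB97M-V/def2-TZVP//B3LYP-D3(BJ)/def2-SVP in the gas phase that comes to 29.1 kcal/mol.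

The treatment of low modes after Grimme gives each vibration an entropy between that of a harmonic oscillator and that of a free rotor, closer to the rotor the softer the vibration, while zero-point energy and enthalpy stay harmonic. With this treatment and the other standard state, the calculation has a barrier in free energy (low modes after Grimme, 1 M) above the reactant at its lowest located minimum at ωB97M-V/def2-TZVP//B3LYP-D3(BJ)/def2-SVP in the gas phase that comes to 29.2 kcal/mol.

Now the geometries stay as they are and the method of the energy changes. With the saddle point and the minima on both sides kept as optimised at B3LYP-D3(BJ)/def2-SVP, the barrier in electronic energy above the reactant at its lowest located minimum in the gas phase comes to 17.2 kcal/mol at B3LYP-D3(BJ)/def2-SVP, 19.2 kcal/mol at B3LYP-D3(BJ)/6-31G(d), 20.8 kcal/mol at B3LYP-D3(BJ)/def2-TZVP, 26.9 kcal/mol at ωB97X-D/6-311+G(d,p) and 31.8 kcal/mol at ωB97M-V/def2-TZVP.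

Last comes the surrounding medium. Going from the gas phase to the SMD (solvation model based on density) continuum model of acetonitrile at B3LYP-D3(BJ)/def2-SVP, in electronic energy, moves the barrier, counted from the reactant at its lowest located minimum, by 0.8 kcal/mol, which counts as about the same. Going from the gas phase to the SMD (solvation model based on density) continuum model of toluene at B3LYP-D3(BJ)/def2-SVP, in electronic energy, moves the barrier, counted from the reactant at its lowest located minimum, by 0.2 kcal/mol, which counts as about the same.

The step ends at the diene and sulfur dioxide. For this overall change the calculation has a reaction energy of 9.7 kcal/mol in electronic energy between the minima at the two ends of the path at ωB97M-V/def2-TZVP//B3LYP-D3(BJ)/def2-SVP in the gas phase. The remaining figure is a reaction energy of 14.8 kcal/mol in electronic energy between the separate, relaxed molecules of the two sides at ωB97M-V/def2-TZVP//B3LYP-D3(BJ)/def2-SVP in the gas phase. The blind forecast of 6.0 kcal/mol for the reaction energy in electronic energy between the separate, relaxed molecules of the two sides at ωB97M-V/def2-TZVP//B3LYP-D3(BJ)/def2-SVP in the gas phase was 8.8 kcal/mol too low.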